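What sits on the reacting atoms as drawn? The step is `FC(F)(F)c1ccc(/[CH:1]=[CH:5]\[CH2:3][N:9]=[N+:2]=[N-:8])cc1>>FC(F)(F)c1ccc([C@@H:1]([N:8]=[N+:2]=[N-:9])[CH:5]=[CH2:3])cc1`. In the reactant `[N-:8]=[N+:2]=[N:9][CH2:3]/[CH:5]=[CH:1]\c1ccc(C(F)(F)F)cc1`, C1 bears a hydrogen and an aryl ring, and that ring carries a trifluoromethyl group para to C1. C5 bears a hydrogen and stands between C1 and C3. C3 is a methylene carbon, and the azide group hangs on it through N9. The double bond C5-C1 is drawn cis, with the aryl ring and C3 on the same side of it.

What does the azide look like in this reactant? N9 is the nitrogen bound to C3. N2 is the central nitrogen, with a formal plus charge. N8 is the outer nitrogen, with a formal minus charge. The azide carries no further group.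

What stands at the other end of the arrow? The product is `[CH2:3]=[CH:5][C@H:1]([N:8]=[N+:2]=[N-:9])c1ccc(C(F)(F)F)cc1`. Here C1 is a stereocentre, and it bears four different groups: a hydrogen, the same aryl ring, the azide through N8, and a vinyl group made of C5 and C3. C3 is now the terminal methylene carbon. The azide has the same three nitrogens in reverse order: N8 is bound to carbon, N2 is still central, and N9 is the outer nitrogen with the formal minus charge.

The step drawn here, read from left to right, is a [3,3]-sigmatropic shift of an allylic azide (Winstein rearrangement).

Which bonds must change? Read the reactant as a chain that runs from N8 through N2, N9, C3 and C5 to C1. The two ends of that chain are the atoms that join, and N8-C1 forms. N9-C3 breaks, and the azide leaves the methylene carbon. C5-C1 drops to a single bond. C3-C5 rises to a double bond. The carbon-carbon double bond thus moves away from the aryl-bearing carbon to the methylene end. N8-N2 and N2-N9 are drawn double on both sides of the arrow.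

What stays as it was? The aryl ring stays on C1, and the trifluoromethyl group stays on the ring. No hydrogen moves, and no atom enters or leaves, so the reactant and the product are isomers.

A bond's progress is the share made of its change in Wiberg bond order from end to end of the path; the energies, electronic, in the gas phase, at B3LYP-D3(BJ)/def2-SVP, count from the minimum at the reactant end of the path. This step's barrier is 25.9 kcal/mol and its reaction energy +3.2 kcal/mol. The saddle point has N8-C1 at 2.15 Å (bond order 0.33) and N9-C3 at 2.16 Å (bond order 0.32).

At the saddle point the two forming and breaking bonds have come 51% of their way on the mean; its class, 72 steps computed alike, has a median of 52%, with eight of ten from 49% to 54%: this step lies inside that span. Cut in two at their median reaction energy, +3.5 kcal/mol, these steps part so: the less uphill half has its saddle points at a median of 50%, the other half at 54%: in this class the bonds have come less far at the saddle points of the less uphill steps; this step is of the less uphill half. Its class beside two others computed alike, in the order of their median reaction energies; each gives that median and the median of how far the bonds have come at the saddle points: 47 steps of the kind an oxidation of a sulfoxide to a sulfone by a peracid: -64.1 kcal/mol, 24%; 64 steps of the kind a 1,3-dipolar cycloaddition of a diazo compound to a thiocarbonyl group: -21.1 kcal/mol, 32%; this step's own class, 72 steps: +3.5 kcal/mol, 52%. Of every 100 steps of this step's class 0 have the bond in N8-C1's place further along at the saddle point, 90 the one in N9-C3's place, and in 10 the two are level or no call can be made; in this step N9-C3 is the further along. A next step of this step's class has 3 points to allow for around the class's median: eight of ten or more of its steps keep within that; less far the less uphill that next step is.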